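What can be read off before any energy is known? The reaction as drawn is `C=C[N:1]=[N+:4]=[N-:3].CC(=O)N[C:7](C)=[CH2:2]>>C=C[N:1]1[N:4]=[N:3][CH2:2][C@@:7]1(C)NC(C)=O`. In the azide, N1 carries the vinyl group, N4 is the central nitrogen and N3 is the terminal one. In the other molecule, C7 carries a methyl group and the acetamido nitrogen, while C2 is a bare methylene end. Two bonds form, N1-C7 and N3-C2, and the product has a five-membered ring of N1, N4, N3, C2 and C7.

The step drawn here, read from left to right, is a 1,3-dipolar cycloaddition of an azide to an alkene.

How high should the climb be? The forecaster reasoned that the acetamido group would push electron density onto C2 and that N3 would pair with that end. The vinyl group on N1 was expected to help the rate by lowering the empty orbital of the azide. The acetyl group should draw off part of the nitrogen lone pair. The methyl group on C7 should add some cost at the bond to N1. The forecaster judged that this pairing of the two ends would pull the barrier down.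

And the energy of the whole step? The forecaster reasoned that trading two pi bonds for two new single bonds would make the step clearly downhill. It expected the loss of the vinyl-azide conjugation and the cost of a fully substituted ring carbon to trim that gain.

What must be fixed before a number can mean anything?

The setting, unless another is named: electronic energy, ωB97M-V/def2-TZVP//B3LYP-D3(BJ)/def2-SVP, the gas phase, with a barrier measured from the complex of the two partners. The calculation places the saddle point at a 24.5 kcal/mol barrier at ωB97M-V/def2-TZVP//B3LYP-D3(BJ)/def2-SVP in the gas phase, in electronic energy, above the complex of the two partners. The blind forecast of 19.0 kcal/mol for the barrier in electronic energy above the complex of the two partners at ωB97M-V/def2-TZVP//B3LYP-D3(BJ)/def2-SVP in the gas phase lies 5.5 kcal/mol under the calculated value.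

Is that the barrier, though, or only one version of it? Zero-point energy is the first thing to ask about, and it brings a 24.7 kcal/mol barrier at ωB97M-V/def2-TZVP//B3LYP-D3(BJ)/def2-SVP in the gas phase, in electronic energy with zero-point energy, above the complex of the two partners. At B3LYP-D3(BJ)/def2-SVP in the gas phase, electronic energy with zero-point energy in place of electronic energy moves the barrier, counted from the complex of the two partners, by 0.2 kcal/mol: the two values count as about the same. Enthalpy comes next, with a 23.6 kcal/mol barrier at ωB97M-V/def2-TZVP//B3LYP-D3(BJ)/def2-SVP in the gas phase, in enthalpy, above the complex of the two partners. At B3LYP-D3(BJ)/def2-SVP in the gas phase, enthalpy in place of electronic energy moves the barrier, counted from the complex of the two partners, by 0.9 kcal/mol: the two values count as about the same.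

What about free energy? The harmonic treatment yields a 27.3 kcal/mol barrier at ωB97M-V/def2-TZVP//B3LYP-D3(BJ)/def2-SVP in the gas phase, in free energy (harmonic, 1 atm), above the complex of the two partners. At B3LYP-D3(BJ)/def2-SVP in the gas phase, free energy (harmonic, 1 atm) in place of electronic energy raises the barrier, counted from the complex of the two partners, by 2.8 kcal/mol.

Can soft vibrations be trusted as harmonic? The treatment of low modes after Grimme places each vibration's entropy between that of a harmonic oscillator and that of a free rotor, closer to the rotor the softer the vibration, while zero-point energy and enthalpy stay harmonic. With this treatment the saddle point stands at a 26.2 kcal/mol barrier at ωB97M-V/def2-TZVP//B3LYP-D3(BJ)/def2-SVP in the gas phase, in free energy (low modes after Grimme, 1 atm), above the complex of the two partners. At B3LYP-D3(BJ)/def2-SVP in the gas phase, free energy (low modes after Grimme, 1 atm) in place of electronic energy raises the barrier, counted from the complex of the two partners, by 1.7 kcal/mol.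

One choice remains open, the standard state. The harmonic treatment then returns a 27.3 kcal/mol barrier at ωB97M-V/def2-TZVP//B3LYP-D3(BJ)/def2-SVP in the gas phase, in free energy (harmonic, 1 M), above the complex of the two partners. The low-mode treatment returns a 26.2 kcal/mol barrier at ωB97M-V/def2-TZVP//B3LYP-D3(BJ)/def2-SVP in the gas phase, in free energy (low modes after Grimme, 1 M), above the complex of the two partners.

Where does the step lead? The geometry method alone reports a -18.6 kcal/mol reaction energy at B3LYP-D3(BJ)/def2-SVP in the gas phase, in electronic energy, between the minima at the two ends of the path. The path ends with a -24.3 kcal/mol reaction energy at ωB97M-V/def2-TZVP//B3LYP-D3(BJ)/def2-SVP in the gas phase, in electronic energy, between the minima at the two ends of the path. The blind forecast of -28.0 kcal/mol for the reaction energy in electronic energy between the minima at the two ends of the path at ωB97M-V/def2-TZVP//B3LYP-D3(BJ)/def2-SVP in the gas phase lies 3.7 kcal/mol under the calculated value.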